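Bonds to make and break, reading `Fc1cc(F)cc(C[S@@H+:3][SiH2-:4])c1>>Fc1cc(F)cc(C[S:3][SiH3:4])c1`: Si4-H3 forms and S3-H3 breaks. As drawn, from left to right, this step is a shift of a hydrogen from sulfur to silicon in the Lewis adduct of a silylene with a single thiol molecule, the second half of the insertion into the S-H bond, computed in the gas phase.

The reactant is neutral overall, with its two formal charges on neighbouring atoms. S3 bears the plus charge and three bonds: to H3, to Si4 and to the benzylic methylene carbon. Si4 bears the minus charge and three bonds: to S3 and to two hydrogens of its own. The methylene carbon links S3 to a benzene ring, and the two fluorine atoms on that ring both stand meta to the methylene group. The drawing of the reactant gives S3 a stereo mark; the product has none there. H3 passes from S3 to Si4, and both formal charges are gone in the product. There S3 is a neutral sulfur with two bonds, to Si4 and the methylene carbon. Si4 is a neutral silicon with four bonds, to S3 and to three hydrogens, the former H3 among them. The product is a benzyl silyl sulfide.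

Each barrier stands above the reactant at its lowest located minimum; barriers are told in electronic energy, at B3LYP-D3(BJ)/def2-SVP; nothing was optimised in a solvent model: the gas-phase geometries are kept, and the energy in such a model is computed on them as they are. For this step the calculation gives a barrier of 15.5 kcal/mol in the gas phase and of 17.9 kcal/mol in a conductor-like polarizable continuum model of toluene; the shift with the change of medium is +2.4 kcal/mol. Among the steps counted for the class, 141 in all, the shift of the barrier has +2.0 kcal/mol as its median and +1.5 kcal/mol to +2.4 kcal/mol as the span of eight in ten; this step, itself counted, lies at the upper edge of that span. Where a further step of this class comes in, the barrier in the gas phase plus 2.0 kcal/mol serves as the estimate of the one in the conductor-like model of toluene; the margin on that is 0.5 kcal/mol, the span's greatest distance from the median; what the margin covers is the shift's spread among the counted steps, not a model's error. Carried out on this step, the rule gives 15.5 kcal/mol plus 2.0 kcal/mol, that is 17.5 kcal/mol, and the calculation in the conductor-like model of toluene has 17.9 kcal/mol; the gap, 0.4 kcal/mol, lies inside the margin; without the 2.0 kcal/mol of the rule the gap is 2.4 kcal/mol.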